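A: In `C[C:6]1([N:9]=[C:5]=N)[O:1][CH2:8]1>>[H]/N=[c:5]1/[n:9][c:6]1C.[O:1]=[CH2:8]`, C5-C6 has to form, and C8-C6 and C6-O1 have to break.

B: So C6 gives up both of its bonds in the three-membered ring of C6, O1 and C8. What becomes of the two fragments?

A: C8 and O1 leave as formaldehyde, and C8-O1 rises to a double bond. C5-N9 drops to a single bond, C6-N9 rises to a double bond, and a new three-membered ring of C5, N9 and C6 closes. C6 keeps its methyl group, and C5 carries the terminal nitrogen with its hydrogen.

B: Where was this saddle point located?

A: The saddle point and the minima on both sides were optimised at B3LYP-D3(BJ)/def2-SVP in the gas phase. The levels M06-2X/def2-TZVP and ωB97M-V/def2-TZVP are single points on those geometries.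

B: Then two things are open. How high is the barrier to this step, and how far does the number differ from level to level?

A: For the numbers, energies are given in electronic energy at B3LYP-D3(BJ)/def2-SVP in the gas phase, unless something else is named, and a barrier is counted from the minimum at the reactant end of the path.

B: Take the shifts ahead of the barriers. What does the change to M06-2X/def2-TZVP do?

A: In electronic energy in the gas phase, the change from B3LYP-D3(BJ)/def2-SVP to M06-2X/def2-TZVP//B3LYP-D3(BJ)/def2-SVP raises the barrier, counted from the minimum at the reactant end of the path, by 4.8 kcal/mol.

B: And the change to ωB97M-V/def2-TZVP?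

A: In electronic energy in the gas phase, the change from B3LYP-D3(BJ)/def2-SVP to ωB97M-V/def2-TZVP//B3LYP-D3(BJ)/def2-SVP raises the barrier, counted from the minimum at the reactant end of the path, by 4.0 kcal/mol.

B: Now the barriers themselves, in the same order of levels.

A: On the geometries optimised at B3LYP-D3(BJ)/def2-SVP, the saddle point's and those of the minima on both sides, the barrier in electronic energy above the minimum at the reactant end of the path in the gas phase comes to 83.1 kcal/mol at B3LYP-D3(BJ)/def2-SVP, 87.9 kcal/mol at M06-2X/def2-TZVP and 87.1 kcal/mol at ωB97M-V/def2-TZVP.

B: One more question concerns the two ends of the path. What separates the minima at each level?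

A: The calculation finds a reaction energy in electronic energy between the minima at the two ends of the path at B3LYP-D3(BJ)/def2-SVP in the gas phase that comes to 33.2 kcal/mol.

B: And the single points?

A: Next comes a reaction energy in electronic energy between the minima at the two ends of the path at M06-2X/def2-TZVP//B3LYP-D3(BJ)/def2-SVP in the gas phase that comes to 32.6 kcal/mol. Then there is a reaction energy in electronic energy between the minima at the two ends of the path at ωB97M-V/def2-TZVP//B3LYP-D3(BJ)/def2-SVP in the gas phase that comes to 31.6 kcal/mol.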